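How does this open chain turn into two fused rings, and how high does the energy go on the way?

Let us begin at the reactant end of the path, where every bond is still as drawn on the left of this scheme: `OC[C:9](/[CH:7]=[CH:5]/CCC[CH:2]=[CH2:4])=[CH2:1]>>OC[C:9]1=[CH:7][C@H:5]2CCC[C@H:2]2[CH2:4][CH2:1]1`. Walk along the chain from the hydroxyl end. The hydroxyl oxygen sits on a methylene carbon, and that carbon hangs on C9. C9 carries a double bond to the terminal C1 and a single bond to C7, and C7 is double-bonded to C5. From C5 a run of three methylene groups leads to C2, and C2 is double-bonded to the terminal C4. That makes three carbon-carbon double bonds in the chain: C9-C1, C5-C7 and C2-C4.

Now read the right side of the scheme. Two bonds form, C5-C2 and C1-C4. C7-C9 rises to a double bond, and C5-C7, C9-C1 and C2-C4 each drop to a single bond. The product as drawn holds a six-membered ring fused to a five-membered ring, with one carbon-carbon double bond left, in the six-membered ring.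

The step drawn here, read from left to right, is an intramolecular Diels-Alder reaction.

Three things are open: where the transition state lies, how high it stands, and what the new bonds look like along the way. Two conventions come in here. Unless something else is named, an energy here is an electronic energy at B3LYP-D3(BJ)/def2-SVP in the gas phase and a barrier is counted from the minimum at the reactant end of the path. The bond orders are of Wiberg's kind, in the IAO basis.

Where does the transition state lie on the way from the chain to the rings? The transition state comes at 44% of the stretch of the path in which the bonds change. How high is that saddle point? The calculation gives a barrier that comes to 18.8 kcal/mol above the minimum at the reactant end of the path, in electronic energy at B3LYP-D3(BJ)/def2-SVP in the gas phase. Beside it stands a barrier that comes to 23.8 kcal/mol above the minimum at the reactant end of the path, in electronic energy at ωB97M-V/def2-TZVP//B3LYP-D3(BJ)/def2-SVP in the gas phase.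

How far have the bond changes come at that saddle point? Judged by how far the bond changes have come at the transition state, 36% on average (under 40% early, over 60% late), the transition state is early; the per cent of the stretch says where it lies on the way, which is another measure. Along the path the bonds change in one stage. The two rings meet at C5-C2, and at the saddle point the two atoms on C5 and C2 that lie in neither ring are on the same side of that bond: the ring fusion is cis.

Look now at the two new bonds, C5-C2 and C1-C4. At 51% of the stretch of the path in which the bonds change, the electronic energy at B3LYP-D3(BJ)/def2-SVP in the gas phase is 18.0 kcal/mol above the minimum at the reactant end of the path, with C5-C2 at 2.29 Å (bond order 0.40), C1-C4 at 2.08 Å (0.53). Stay with the same four atoms, C5, C2, C1 and C4. At 99% of that stretch the energy is -24.5 kcal/mol, with C5-C2 at 1.73 Å (bond order 0.91), C1-C4 at 1.58 Å (0.98). At 99% of that stretch the path is not yet at its end: the energy there lies 15.3 kcal/mol above the minimum at the product end of the path. For the whole step the calculation has a reaction energy of -39.8 kcal/mol between the minima at the two ends of the path, in electronic energy at B3LYP-D3(BJ)/def2-SVP in the gas phase.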